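Put yourself in the forecaster's seat, with nothing but two drawings in front of you: `C[C:4]#[N:7]` and `C[C:8](=[C:9]=N)[CH3:6]`. The forecaster thought at once of an ene-type step, in which the hydrogen H6 would shift while a carbon-carbon bond is made in a cyclic arrangement. What can you read off the drawings yourself? Write the whole change down: `C[C:4]#[N:7].C[C:8](=[C:9]=N)[CH3:6]>>[H]/N=[C:9](\[C:4](C)=[N:7]/[H])[C:8](C)=[CH2:6]`. C9-C4 forms, H6-N7 forms and C6-H6 breaks. The reacting atoms C4, N7, H6, C6, C8 and C9 make up a ring of six atoms at the saddle point. The product is one molecule, `[H]/N=C(C)\C(=N/[H])C(=C)C`.

How high would the barrier be? The forecaster reasoned that C9 and C4 are both electrophilic carbons, so that the new bond would have to join two centres that do not suit each other. It reasoned further that a plain nitrile should be a poor partner for this kind of step, because its strong triple bond would have to bend. The forecaster argued that the cumulated unit would have to bend at C9 as well. From all this it expected a barrier above that of an ordinary all-carbon version of the step.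

Where would the hydrogen sit? The forecaster pictured H6 roughly in the middle between C6 and N7, and it expected H6 to remain slightly closer to C6. With both bonds to H6 thought to be changed to a marked degree, the forecaster judged that the transition state would be central.

The RGD1 data set gives the saddle point and the energies: electronic energies at B3LYP-D3/TZVP in the gas phase, each side as the set optimised it, each molecule on its own. Ours, on the set's geometries, are the bond orders (Wiberg, IAO basis) and the IAO charges, at B3LYP-D3(BJ)/def2-SVP. The set assigned the saddle point to this reaction with a trained classifier, and it reports no path followed from it at a DFT level.

Look at the hydrogen at once. The optimised saddle point has C6-H6 measuring 1.28 Å at the transition state. On that breaking bond: the forecast of 1.32 Å for C6-H6 came out 0.04 Å too long, which counts as a hit. Turn to the other side of H6, and you find H6-N7 measuring 1.42 Å. The forecast of 1.40 Å for H6-N7 came out 0.02 Å too short, which counts as a hit. The third changing bond appears as C9-C4 measuring 1.98 Å.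

How far has each bond come in terms of bond order? For the carbon-carbon bond, C9-C4 has made 48% of its change in bond order. For the two bonds to hydrogen, C6-H6 has made 45% of its change in bond order, and H6-N7 has made 41% of its change in bond order. C6-H6 and H6-N7 are about equally far along at the transition state. Over the whole set, on average the three forming and breaking bonds stand at 44% of their change in bond order at the transition state. As to the look of the saddle point, the blind forecast that the transition state would be central holds: the transition state is central.

You can also glance at the three bonds of the ring that only change their order. The bond orders show C8-C9 with a bond order of 1.32 at the transition state, C6-C8 with a bond order of 1.30 and C4-N7 with a bond order of 2.35.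

Now the energies. What does the step give back? The data set has a reaction energy of -10.6 kcal/mol. For the way back you read a 48.5 kcal/mol reverse barrier above the product. And how high is the climb in the forward direction? The calculation finds a barrier above the separate reactants that comes to 38.0 kcal/mol. Against that number, the blind forecast of 46.0 kcal/mol for the barrier came out 8.0 kcal/mol too high.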